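Amino groups sit on two of the reacting atoms of `N[c:1]1o[cH:2][cH:3][c:9]1N>>N[C:1]12O[CH:2]1[CH:3]=[C:9]2N`: on C1 and on its ring neighbour C9. The bonds that change in this step: a carbon-carbon bond forms, an aromatic carbon-carbon bond becomes a double bond, two aromatic carbon-carbon bonds become single bonds and two aromatic carbon-oxygen bonds become single bonds; the members of its class, steps that start from one molecule, drawn from a public data set and recomputed here, share this pattern. For the class it counts which bonds change and which of them share an atom, nothing else in the molecule; no member has more than 10 non-hydrogen atoms. The reactant `N[c:9]1[cH:3][cH:2]o[c:1]1N` is a furan: a five-membered ring of four carbons and one oxygen. C1 and C2 are the two carbons bonded to that oxygen, with no bond between them, and C2 and C3 each carry one hydrogen. As drawn, C1-C9 and C2-C3 are the two ring double bonds, and C9-C3 is the single bond that links them. In the step, C1-C2 forms, joining the two carbons on the oxygen. C1-C9 drops to a single bond, C2-C3 drops to a single bond, and C9-C3 rises to a double bond. The product `N[C:9]1=[CH:3][CH:2]2O[C:1]12N` has two new rings, which share C1-C2: a three-membered ring of C1, C2 and the oxygen, and a four-membered carbon ring of C1, C2, C3 and C9. C1 now bears the amino group, the oxygen, C2 and C9, all by single bonds, and C2 bears its hydrogen, the oxygen, C1 and C3. C3 with its hydrogen and C9 with its amino group now carry the one double bond of the product. The geometries come from B3LYP-D3(BJ)/def2-SVP; the barriers, electronic energies in the gas phase, count from the minimum at the reactant end of the path. Between B3LYP-D3(BJ)/def2-SVP and ωB97M-V/def2-TZVP this step's barrier moves by -1.1 kcal/mol: from 89.8 kcal/mol to 88.7 kcal/mol. Eight of ten of the 61 steps of its class computed alike show a move between -3.2 kcal/mol and -1.2 kcal/mol, with a median of -2.3 kcal/mol: this step lies over the upper end of that span. The rule to carry over to a next step of this class computed alike: barrier at B3LYP-D3(BJ)/def2-SVP plus the class's median gives the barrier at ωB97M-V/def2-TZVP, within 1.1 kcal/mol for eight of ten or more of the steps counted. With nothing added this step's barriers at B3LYP-D3(BJ)/def2-SVP and at ωB97M-V/def2-TZVP lie 1.1 kcal/mol apart; adding the median gives 87.5 kcal/mol and leaves 1.2 kcal/mol: outside the allowance; here the barrier at B3LYP-D3(BJ)/def2-SVP taken as it is lies nearer than the sum. The 61 steps counted include this step.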